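`COC(=O)C[C@@:5]1(C)[CH2:4][C:9](=O)[O:2]1`

C4-C9 breaks and C5-O2 breaks when `COC(=O)C[C@@:5]1(C)[CH2:4][C:9](=O)[O:2]1` gives `[CH2:4]=[C:5](C)CC(=O)OC` and `O=[C:9]=[O:2]`; C4-C5 rises to a double bond and O2-C9 rises to a double bond, and no bond forms between atoms that are apart in the reactant. With labels on the reacting atoms, the whole change is `COC(=O)C[C@@:5]1(C)[CH2:4][C:9](=O)[O:2]1>>COC(=O)C[C:5](C)=[CH2:4].O=[C:9]=[O:2]`.

The reactant is a cyclic ester with a four-membered ring. Its labelled structure is `COC(=O)C[C@@:5]1(C)[CH2:4][C:9](=O)[O:2]1`. Going round the ring, the atoms are the quaternary carbon C5, the methylene carbon C4, the carbonyl carbon C9 and the ring oxygen O2, which closes back onto C5. C9 carries a doubly bonded oxygen outside the ring. C4 carries two hydrogens and no other group. C5 carries a methyl group and a side chain in addition to its two ring neighbours. That side chain is a methylene group leading to a methyl ester, whose carbonyl carbon stands two bonds from C5. The molecule therefore holds two ester groups, one in the ring and one in the side chain, and C5 is a stereocentre drawn in one configuration.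

In the alkene product, C4 ends as a terminal methylene group with its two hydrogens. C5 ends as the inner alkene carbon and keeps both the methyl group and the side chain. The methylene link now stands between C5 and the ester carbonyl, and the methyl ester is unchanged. C5 has three neighbours in this product, so the stereocentre of the reactant is gone. C9 leaves with O2 and its doubly bonded oxygen as carbon dioxide. Neither product contains a ring.

A card of this reaction's class is counted over 30 reactions that we have computed ourselves, each with a path that joins its two ends; each is, as drawn, a loss of carbon dioxide from a beta-lactone ([2+2] cycloreversion to an alkene); all of them start from a 4,4-disubstituted beta-lactone, and vary in the group on the ring carbon of the beta-lactone that bears the ring oxygen and a methyl group. Energies are electronic energies at ωB97M-V/def2-TZVP//B3LYP-D3(BJ)/def2-SVP in the gas phase; a barrier counts from the minimum at the reactant end of the path. Eight of ten barriers of the card lie between 36.6 kcal/mol and 41.0 kcal/mol; the median is 38.9 kcal/mol. How far such an estimate carries, the members show: left out in turn and given the median of the others, they are missed by 1.5 kcal/mol on the mean; for 70% of them the estimate lies within two kcal/mol. Left out in its turn, this reaction is given 38.9 kcal/mol. Computed for this reaction itself, the barrier is 37.8 kcal/mol. Among the card's barriers this one lies inside the span that holds eight of ten. At 1.1 kcal/mol too high, the estimate's miss is about as large as the card's mean error of 1.5 kcal/mol. At the saddle point, C4-C9 measures 1.69 Å to 1.76 Å in eight of ten of the card's reactions, 1.73 Å by the card's estimate and 1.73 Å in the calculation; C5-O2 measures 2.18 Å to 2.29 Å in eight of ten of the card's reactions, 2.23 Å by the card's estimate and 2.22 Å in the calculation. The saddle point is central, judged by how far the bond changes have come.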